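`COC(=O)[C:8](C)=[N+:1]=[N-:3].CC[C:9](C)=[S:5]`

Let us start with what stands on the atoms that react. In the diazo compound, C8 carries a methyl group and the ester group, and it is bonded to N1, with N3 at the end of the chain. In the thiocarbonyl compound, C9 carries a methyl group and an ethyl group, and it is double-bonded to S5. Here is the reaction as drawn: `COC(=O)[C:8](C)=[N+:1]=[N-:3].CC[C:9](C)=[S:5]>>CC[C@@:9]1(C)[N:3]=[N:1][C@@:8](C)(C(=O)OC)[S:5]1`. As drawn, from left to right, this step is a 1,3-dipolar cycloaddition of a diazo compound to a thiocarbonyl group.

Two bonds form, C8-S5 and N3-C9, while C8-N1 and S5-C9 each drop to a single bond. The drawn product has a ring of five atoms, in which C8 and C9 keep their groups and both sit next to S5. The saddle point we discuss is s-trans: the non-reacting carbonyl group on C8 has its oxygen on the side of its bond to C8 away from the double bond C8-N1.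

How high is that saddle point above the two molecules? How far does the height move when we change the kind of energy, and how far when we change the level?

Unless something else is named, barriers are counted from the separated molecules and given in electronic energy, in the gas phase, at ωB97M-V/def2-TZVP//B3LYP-D3(BJ)/def2-SVP. The calculation gives the step a barrier of 7.4 kcal/mol at ωB97M-V/def2-TZVP//B3LYP-D3(BJ)/def2-SVP in the gas phase, in electronic energy, above the separated molecules.

Now we stay on the same saddle point and walk through the kinds of energy. The next rung is a barrier of 8.9 kcal/mol at ωB97M-V/def2-TZVP//B3LYP-D3(BJ)/def2-SVP in the gas phase, in electronic energy with zero-point energy, above the separated molecules. Above it on our list stands a barrier of 8.2 kcal/mol at ωB97M-V/def2-TZVP//B3LYP-D3(BJ)/def2-SVP in the gas phase, in enthalpy, above the separated molecules.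

The quantity that enters the rate constant comes next: the difference, at fixed temperature and pressure, between the transition state and the reactants, each in its standard state.

For this step we have a barrier of 23.4 kcal/mol at ωB97M-V/def2-TZVP//B3LYP-D3(BJ)/def2-SVP in the gas phase, in free energy (harmonic, 1 atm), above the separated molecules. Treating the low modes differently, we write down a barrier of 23.4 kcal/mol at ωB97M-V/def2-TZVP//B3LYP-D3(BJ)/def2-SVP in the gas phase, in free energy (low modes after Grimme, 1 atm), above the separated molecules. The standard state is the remaining choice on the board, and there we find a barrier of 21.5 kcal/mol at ωB97M-V/def2-TZVP//B3LYP-D3(BJ)/def2-SVP in the gas phase, in free energy (harmonic, 1 M), above the separated molecules. Its partner entry is a barrier of 21.5 kcal/mol at ωB97M-V/def2-TZVP//B3LYP-D3(BJ)/def2-SVP in the gas phase, in free energy (low modes after Grimme, 1 M), above the separated molecules.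

Now we hold the geometries and change the level. The barrier in electronic energy above the separated molecules in the gas phase, always with the saddle point and the minima on both sides as optimised at B3LYP-D3(BJ)/def2-SVP, comes to 3.2 kcal/mol at B3LYP-D3(BJ)/def2-SVP, 6.9 kcal/mol at B3LYP-D3(BJ)/def2-TZVP, 9.1 kcal/mol at M06-2X/def2-TZVP, 8.9 kcal/mol at ωB97X-D/6-311+G(d,p) and 7.4 kcal/mol at ωB97M-V/def2-TZVP. Taking the geometry's own level as the reference, in electronic energy in the gas phase, the change from B3LYP-D3(BJ)/def2-SVP to B3LYP-D3(BJ)/def2-TZVP//B3LYP-D3(BJ)/def2-SVP raises the barrier, counted from the separated molecules, by 3.7 kcal/mol. Next on the board, in electronic energy in the gas phase, the change from B3LYP-D3(BJ)/def2-SVP to M06-2X/def2-TZVP//B3LYP-D3(BJ)/def2-SVP raises the barrier, counted from the separated molecules, by 5.9 kcal/mol. Finally, in electronic energy in the gas phase, the change from B3LYP-D3(BJ)/def2-SVP to ωB97X-D/6-311+G(d,p)//B3LYP-D3(BJ)/def2-SVP raises the barrier, counted from the separated molecules, by 5.7 kcal/mol.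

Where does the step lead? It ends at the ring `CC[C@@]1(C)N=N[C@@](C)(C(=O)OC)S1`. The step shows a -15.4 kcal/mol reaction energy at B3LYP-D3(BJ)/def2-SVP in the gas phase, in electronic energy, between the minima at the two ends of the path. It also carries a -24.4 kcal/mol reaction energy at ωB97M-V/def2-TZVP//B3LYP-D3(BJ)/def2-SVP in the gas phase, in electronic energy, between the minima at the two ends of the path.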